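The groups on and next to the reacting atoms can be read straight off the drawing: `CO[C:11]1=[CH:9][C@@H:1]2[O:3][C:7](=O)[C@H:2]1[C:4](C)=[C:5]2C=O>>CO[c:11]1[cH:9][cH:1][c:5](C=O)[c:4](C)[cH:2]1.O=[C:7]=[O:3]`. As drawn, from left to right, this step is a retro-Diels-Alder loss of carbon dioxide from the bicyclic adduct of a 2-pyrone and an alkyne. The left side is one molecule, a bicyclic lactone with C1 and C2 as its bridgeheads, each carrying one hydrogen. Three bridges of two atoms join them. One is the lactone link: C1 is bound to the ring oxygen O3, and C2 is bound to the carbonyl carbon C7. Another is the double bond C11-C9, with a methoxy group on C11, which is bonded to C2, and a hydrogen on C9, which is bonded to C1. The remaining bridge is the double bond C4-C5, with a methyl group on C4, which is bonded to C2, and an aldehyde group on C5, which is bonded to C1. The right side holds two molecules: carbon dioxide, built from C7, O3 and the carbonyl oxygen of C7, and a benzene ring of C11, C9, C1, C5, C4 and C2. Two bonds break, C2-C7 and C1-O3. No new bond joins atoms that were apart on the left. O3-C7 rises to a double bond. C2-C11, C2-C4, C9-C1 and C1-C5 are drawn single on the left and gain double-bond character in the benzene ring. C11-C9 and C4-C5 are drawn double on the left and are ring bonds of the benzene on the right. Electronic energies in the gas phase are used throughout; reaction energies are differences between the separate, relaxed molecules of the two sides; both levels are run on one set of geometries, from B3LYP-D3(BJ)/def2-SVP. This step's reaction energy reads -43.0 kcal/mol at M06-2X/def2-TZVP and -40.0 kcal/mol at ωB97M-V/def2-TZVP; that is a shift of +3.0 kcal/mol. Among the 367 steps counted for this class, the shift has a median of +2.7 kcal/mol, eight of ten from +2.4 kcal/mol to +3.2 kcal/mol; this step is among those counted and lies inside that span. With a further step of this class in hand, the class's rule gives its reaction energy at ωB97M-V/def2-TZVP as the one at M06-2X/def2-TZVP plus 2.7 kcal/mol, usually to within 0.5 kcal/mol (how far the span above reaches from its median); the margin tells how well the one level can stand in for the other in this class, not how accurate either is. Worked on this step, -43.0 kcal/mol plus 2.7 kcal/mol makes -40.3 kcal/mol; the calculation at ωB97M-V/def2-TZVP has -40.0 kcal/mol; 0.3 kcal/mol apart, inside the margin.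

How often such an estimate holds was counted on some computed cases of the class; for further cases it may hold less often.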